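`C=[C:9](O)[O:2][C:4](=O)[NH2:5]`

Four atoms make the ring I care about: C9, O2, C4 and N5. I start from `C=[C:9](O)[O:2][C:4](=O)[NH2:5]`. C9 is the vinylic carbon that carries a hydroxyl group and O2. O2 links C9 to the carbamate carbon C4. C4 carries the amino nitrogen N5 and a carbonyl oxygen. I want to end at `O=C=O` and `C=C(N)O`.

I go through the bonds one by one. C9-N5 forms. C9-O2 breaks. C4-N5 breaks. C4-O2 rises to a double bond. That leaves C4 with two doubly bonded oxygens, which is carbon dioxide. N5 now sits on C9 where O2 sat. The amino group has changed carbons, and the hydrogens stay where they are.

At the saddle point the reacting atoms form a ring of four atoms. I accept that shape and move on. The saddle point and the minima on both sides were optimised at B3LYP-D3(BJ)/def2-SVP. The other levels are single points on those structures.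

What do I still need? How high is the barrier at the level of the geometries? What does each of the other levels give for it? What does the dispersion term do to it? How does the energy of the products compare with that of the reactant?

I fix the convention now: what follows is electronic energy at B3LYP-D3(BJ)/def2-SVP in the gas phase wherever nothing else is named, with each barrier counted from the minimum at the reactant end of the path.

Barriers come next. For this four-atom exchange, the barrier in electronic energy above the minimum at the reactant end of the path in the gas phase, always with the saddle point and the minima on both sides as optimised at B3LYP-D3(BJ)/def2-SVP, comes to 57.5 kcal/mol at B3LYP-D3(BJ)/def2-SVP, 58.0 kcal/mol at B3LYP/def2-SVP, 61.2 kcal/mol at M06-2X/def2-TZVP and 58.3 kcal/mol at ωB97M-V/def2-TZVP.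

Now the reaction energies. At the level of the geometries I find a -10.8 kcal/mol reaction energy in electronic energy between the minima at the two ends of the path at B3LYP-D3(BJ)/def2-SVP in the gas phase. With the dispersion term left out there is a -11.6 kcal/mol reaction energy in electronic energy between the minima at the two ends of the path at B3LYP/def2-SVP//B3LYP-D3(BJ)/def2-SVP in the gas phase. The next level gives a -10.2 kcal/mol reaction energy in electronic energy between the minima at the two ends of the path at M06-2X/def2-TZVP//B3LYP-D3(BJ)/def2-SVP in the gas phase. The remaining level gives a -11.3 kcal/mol reaction energy in electronic energy between the minima at the two ends of the path at ωB97M-V/def2-TZVP//B3LYP-D3(BJ)/def2-SVP in the gas phase.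

Now the shifts, in the same order of levels. On the dispersion term, at B3LYP-D3(BJ)/def2-SVP, in electronic energy, the D3(BJ) dispersion term moves the barrier, counted from the minimum at the reactant end of the path, by 0.4 kcal/mol, which counts as about the same. Then the next level: set against B3LYP-D3(BJ)/def2-SVP, M06-2X/def2-TZVP//B3LYP-D3(BJ)/def2-SVP raises the barrier, counted from the minimum at the reactant end of the path, by 3.7 kcal/mol, both in electronic energy in the gas phase. And for the remaining level, set against B3LYP-D3(BJ)/def2-SVP, ωB97M-V/def2-TZVP//B3LYP-D3(BJ)/def2-SVP moves the barrier, counted from the minimum at the reactant end of the path, by 0.7 kcal/mol, which counts as about the same, both in electronic energy in the gas phase.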